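`[CuH:3]<-1(<-[CH:2](COCn2c(c(c(=O)[nH]c2=O)CC)Cc2cc(cc(c2)C)C)=[CH2:1]1)<-[C:5]1N(C(C)=C(C)N1C)C`

The organic partner is an allyl ether whose terminal alkene, C2-C1, is held side-on by Cu3. The other end of its chain is a six-membered ring with two ring nitrogens and two carbonyl groups, and that ring carries an ethyl group and a dimethylbenzyl group. The step to be discussed is this one: `[CuH:3]<-1(<-[CH:2](COCn2c(c(c(=O)[nH]c2=O)CC)Cc2cc(cc(c2)C)C)=[CH2:1]1)<-[C:5]1N(C(C)=C(C)N1C)C>>[Cu:3](<-[C:5]1N(C)C(C)=C(C)N1C)[C@H:2](COCn1c([nH]c(=O)c(c1Cc1cc(cc(C)c1)C)CC)=O)[CH3:1]`

The step is the shift of a hydride from copper to the end carbon of a bound alkene. By the drawing, C1-H3 forms while Cu3-H3 and Cu3-C1 break. At the start Cu3 carries a tetramethyl imidazolylidene carbene, and H3 is bonded to the same metal atom, with C5 as the ring carbon attached to Cu3. After the step, C1 is a methyl carbon and C2 is a stereocentre bearing Cu3, a hydrogen, that methyl group and the ether chain. The product is therefore an alkyl copper compound that retains its carbene. Behind coordinates and energies stands a neural network potential, OrbMol v2; OrbMol v2 aims to copy ωB97M-V/def2-TZVPD, and a small network trained at this level on similar steps corrected geometries and energies alike.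

The drawing leaves several matters open, and a full answer takes them in turn. Which end of the alkene receives H3, and who decided that? The direction of addition was fixed by the drawing and not found by the calculation, and the direction with Cu3 on C1 is not told here. Does any other part of the molecule enter the comparison? No other reactive group of the molecule was tested. Which spin state applies along the path? All three points were calculated as singlets.

Now consider the shape at each point. How far has H3 left the metal when the saddle point is reached? Cu3-H3 is 1.56 Å before the step and 1.60 Å at the saddle point. Where does H3 stand relative to its new partner? At the saddle point C1-H3 is 1.60 Å, after the step 1.10 Å. Does Cu3 release C1 on the way to the saddle point, or only beyond it? Cu3-C1 runs from 2.02 Å before the step to 2.01 Å in the transition state and to 2.95 Å after the step. What becomes of the alkene link as H3 moves across? Before the step C2-C1 is 1.39 Å, at the saddle point 1.45 Å, after the step 1.53 Å. Which bonds does the metal hold at the end? After the step Cu3-C2 is 1.95 Å, and Cu3-C5 goes from 1.92 Å at the transition state to 1.93 Å after the step.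

The energies complete the answer. Barriers are counted from the starting form, as gas-phase electronic energy. The path from the alkene hydride passes through a saddle point 15.1 kcal/mol above the start. One starting conformer underlies the barrier. The second minimum sits 18.1 kcal/mol below the first. The electronic energies contain no zero-point energy, while a hydrogen moves in this step.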